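How high is the barrier when allyl bromide meets this pyridine-bearing substrate, and how far apart are the reacting atoms at the transition state?

Let us begin with a forecaster who had the drawn structures and the list of bonds that change. It saw no energy, no distance and no other number from the calculation. Here is what it had in front of it: `c1cnc(N[C@H]2CC[C@H](CCN3CCN(c4ccc[n:3]c4)CC3)CC2)nc1.C=C[CH2:2][Br:1]>>C=C[CH2:2][n+:3]1cccc(N2CCN(CC[C@H]3CC[C@H](Nc4ncccn4)CC3)CC2)c1.[Br-:1]`

Read the drawing slowly. The substrate carries a pyridine ring, bound through a ring carbon to a piperazine nitrogen. A chain of two carbons joins the other piperazine nitrogen to a cyclohexane ring, and that ring bears an amino group linked to a pyrimidine. N3 is the ring nitrogen of the pyridine, and C2 is the carbon that bears Br1 in the allyl bromide. N3-C2 forms and C2-Br1 breaks. The reactants are neutral, while in the products N3 carries a positive formal charge and Br1 is a bromide ion.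

As drawn, from left to right, this step is a displacement of halide from an alkyl halide by the ring nitrogen of a pyridine-type heteroarene.

The forecaster reasoned that the separation of charge would push the barrier up, with nothing present to solvate the ions. It reasoned that other features should pull the barrier down: the vinyl group next to C2, bromide as a good leaving group, the piperazine nitrogen on the ring, and the primary carbon at C2. The forecaster argued that entropy should change the barrier little, since the partners would be associated beforehand. For the geometry, the forecaster expected ionic character to stretch C2-Br1 well beyond its normal length. It expected N3-C2 to be fairly advanced toward its length in the product.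

Now for the calculation. OrbMol v2, a neural network potential taught on ωB97M-V/def2-TZVPD results, gave the structures and energies; only one starting conformer was followed. Here energies are given in free energy (low modes after Grimme, 1 atm) from OrbMol v2 in the gas phase and a barrier is counted from the complex of the two partners, unless something else is named.

For this step the calculation arrives at a 27.8 kcal/mol barrier. The blind forecast of 20.5 kcal/mol for the barrier proved 7.3 kcal/mol too low.

On to the two bonds. Charges are GFN2-xTB charges and bond orders are Wiberg bond orders from GFN2-xTB, on the potential's geometries.

Take the bond that breaks. The calculation has a C2-Br1 distance of 1.96 Å at the reactant end of the path. Next comes a C2-Br1 distance of 2.57 Å at the transition state, with a bond order of 0.43 for C2-Br1. The forecast of 2.50 Å for C2-Br1 proved 0.07 Å too short, which counts as a hit.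

Now the bond that forms. The calculation records an N3-C2 distance of 1.49 Å at the product end of the path. Against it stands an N3-C2 distance of 1.96 Å at the transition state, with a bond order of 0.37 for N3-C2. The forecast of 2.05 Å for N3-C2 proved 0.09 Å too long, which counts as a hit.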